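The bonds that have to go in `COC(=O)[C:7]1=[C:3](c2cccc(C#N)c2)[C@@H:1]2O[C@H:4]1[CH:2]=[CH:5]2>>COC(=O)[C:7]#[C:3]c1cccc(C#N)c1.o1[cH:1][cH:5][cH:2][cH:4]1` are C1-C3 and C4-C7, and every other change is one of order along bonds that are already there. As drawn, from left to right, this step is a retro-Diels-Alder loss of an alkyne from a 7-oxanorbornadiene to a furan. Reading the reactant off the labels: a six-membered carbon ring runs C1, C3, C7, C4, C2, C5 and back to C1, and one oxygen bridges C1 and C4. That bridge makes C1 and C4 the bridgeheads, each bearing one hydrogen, and it closes two five-membered rings: the oxygen with C1, C3, C7 and C4, and the oxygen with C1, C5, C2 and C4. The six-membered ring holds two double bonds, C7-C3 and C5-C2. They differ in what they carry. C5 and C2 bear one hydrogen each. C7 bears a methyl ester group, joined through its carbonyl carbon, and C3 bears a phenyl ring with a cyano group meta to the point of attachment; neither C7 nor C3 has a hydrogen. C1-C3 ties one bridgehead to the carbon with the cyanophenyl group, and C4-C7 ties the other bridgehead to the carbon with the ester group. With C1-C3 and C4-C7 broken, two molecules remain. One is the alkyne `COC(=O)[C:7]#[C:3]c1cccc(C#N)c1`, where C7-C3 is now a triple bond between the ester-bearing carbon and the cyanophenyl-bearing carbon. The other is furan, `[cH:2]1[cH:5][cH:1]o[cH:4]1`, a five-membered ring of the oxygen, C1, C5, C2 and C4, with one hydrogen on each of the four carbons. Barriers from the reactant at its lowest located minimum, in electronic energy, in the gas phase, on geometries optimised at B3LYP-D3(BJ)/def2-SVP. Between M06-2X/def2-TZVP and ωB97M-V/def2-TZVP this step's barrier moves by +3.9 kcal/mol: from 37.4 kcal/mol to 41.3 kcal/mol. That move has a median of +3.8 kcal/mol in its class (153 steps computed alike) and runs from +3.4 kcal/mol to +4.3 kcal/mol in eight of ten: this step lies inside that span. Add the class's median to a barrier at M06-2X/def2-TZVP: in eight of ten or more of these steps the sum lay within 0.5 kcal/mol of the barrier at ωB97M-V/def2-TZVP; on a next step of the class allow for as much. For this step the sum is 41.2 kcal/mol and the barrier at ωB97M-V/def2-TZVP 41.3 kcal/mol: 0.1 kcal/mol apart, within the allowance.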